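Student: What has to change, bond by bond, in this step: `C[C:8]1(C)[O:7][CH:5]=[C:9]1Oc1ccccc1>>C[C:8](C)=[C:9](Oc1ccccc1)[CH:5]=[O:7]`?

Tutor: O7-C8 breaks. It is the one bond drawn as breaking, and no bond forms between atoms that were apart. The remaining changes lie in the drawn bonds of the ring: O7-C5 rises to a double bond, C9-C8 rises to a double bond, and C5-C9 drops to a single bond. The step drawn here, read from left to right, is a four-electron ring opening of a 2H-oxete.

Now look at what the drawing carries. The reactant is a four-membered ring holding one oxygen. C8 bears two methyl groups, C9 bears a phenoxy group through its oxygen, and C5 bears one hydrogen.

That leaves several open questions. How long is the breaking bond at the transition state? How far have the other ring bonds moved by then? How high is the climb, and where does the step end?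

Take the breaking bond. The calculation has O7-C8 at 1.49 Å at the reactant end of the path and O7-C8 at 2.05 Å at the transition state.

To follow the bonds further we need a scale: by bond order is meant the Wiberg bond order in the IAO basis, by charge the IAO charge, at B3LYP-D3(BJ)/def2-SVP. The bond on its way out shows an O7-C8 bond order of 0.46 at the transition state, and O7-C8 stands at 52% of its change in bond order. The three other ring bonds come in as an O7-C5 bond order of 1.35, a C9-C8 bond order of 1.13 and a C5-C9 bond order of 1.50.

Where does that put the structure between reactant and product? This is a central transition state, and the path has a single stage.

Which atom of the breaking bond takes up electrons? On the oxygen side, the optimised structures show O7 with a charge of -0.39 e at the reactant end of the path and O7 with a charge of -0.46 e at the transition state. The carbon side has C8 with a charge of 0.24 e at the reactant end of the path and C8 with a charge of 0.24 e at the transition state.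

Now for the energy. The level here is ωB97M-V/def2-TZVP//B3LYP-D3(BJ)/def2-SVP in the gas phase and the kind of energy electronic energy, save where another is named; a barrier is measured from the reactant at its lowest located minimum. How high is the climb? The computed step needs a 28.5 kcal/mol barrier at ωB97M-V/def2-TZVP//B3LYP-D3(BJ)/def2-SVP in the gas phase, in electronic energy, above the reactant at its lowest located minimum.

And where does it end? The computed path closes with a -25.2 kcal/mol reaction energy at ωB97M-V/def2-TZVP//B3LYP-D3(BJ)/def2-SVP in the gas phase, in electronic energy, between the reactant and the product, each at its lowest located minimum.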